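`C[N+:9](C)([CH2-:2])[CH2:6][CH2:8]CC#N`

Note to self, reading the drawing: N9 carries a formal plus charge and four carbons, namely two methyl groups, the methylene C6 and the ylide carbon C2, which bears two hydrogens and the formal minus charge. Next to C6 stands C8, which bears H8, a further hydrogen and a cyanomethyl group. The reaction as drawn is `C[N+:9](C)([CH2-:2])[CH2:6][CH2:8]CC#N>>C[N:9](C)[CH3:2].N#CC[CH:8]=[CH2:6]`.

As drawn, from left to right, this step is an alpha',beta elimination of a free ammonium ylide over five centres, the ylide carbon taking the beta hydrogen, giving an alkene and a tertiary amine.

The reactant `[CH2-:2][N+:9](C)(C)[CH2:6][CH2:8]CC#N` is a single molecule, neutral overall, with its two opposite charges on the bonded neighbours N9 and C2. C6 holds two hydrogens and links N9 to C8. Between the named atoms, H8-C8 breaks, H8-C2 forms and C6-N9 breaks, while C8-C6 rises to a double bond. New in the amine `C[N:9](C)[CH3:2]`: C2 is a methyl group carrying the former H8, and N9 is neutral with three methyl groups. New in the alkene `[CH2:6]=[CH:8]CC#N`: C6 is a terminal methylene double-bonded to C8, which keeps one hydrogen and the cyanomethyl group.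

The two barriers are taken from the reactant at its lowest located minimum; one level serves throughout, B3LYP-D3(BJ)/def2-SVP, for geometries and harmonic frequencies too; free energies are for an ideal gas at 1 atm, 298.15 K; in this class one molecule passes through the saddle point. A Gibbs free energy of activation adds to the electronic barrier the changes in zero-point energy, thermal enthalpy and, times minus the temperature, entropy. A barrier of 5.5 kcal/mol in free energy stands beside this step's electronic barrier of 6.9 kcal/mol: the correction is -1.4 kcal/mol. The entropy term alone comes to -0.1 kcal/mol: a single molecule keeps its translation and nearly all its rotation on the way to the saddle point. Four in five corrections among 35 counted steps of this class fall between -4.2 kcal/mol and -1.5 kcal/mol; the median is -2.9 kcal/mol; the step told here lies over that range. Once 2.9 kcal/mol was taken off, the electronic barrier came within the margin, 1.4 kcal/mol, of the barrier in free energy in at least four of five counted steps; estimate a further step likewise. Tried on this step: 6.9 kcal/mol with 2.9 kcal/mol taken off comes to 4.0 kcal/mol; the calculation gives 5.5 kcal/mol: 1.5 kcal/mol off, outside the margin.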